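`C=CC[N+:7](=[CH2:1])[O-:2].c1cncc([C:6]#[CH:8])c1>>C=CC[N:7]1[CH2:1][CH:8]=[C:6](c2cccnc2)[O:2]1`

`C=CC[N+:7](=[CH2:1])[O-:2].C[C:6]#[CH:8]>>C=CC[N:7]1[CH2:1][CH:8]=[C:6](C)[O:2]1`

The two reactions shown share their class: either one, taken from left to right as drawn, is a 1,3-dipolar cycloaddition of a nitrone to an alkyne.

Both members have the same nitrone on the left-hand side: an allyl group on N7, a methylene end at C1 and an oxygen at O2. Its partner in each case is a terminal alkyne with a triple bond between C6 and C8, and C8 bears hydrogen. The right-hand side of each member is one neutral molecule, a five-membered ring of N7, C1, C8, C6 and O2. Two bonds form: C1-C8 and O2-C6. C1-N7, a double bond on the left-hand side, drops to a single bond. C8-C6, a triple bond on the left-hand side, is a double bond on the right-hand side. The formal positive charge on N7 and the formal negative charge on O2 are gone on the right-hand side. The one changed group stands on C6: a 3-pyridyl group in the 3-pyridyl member, a methyl group in the methyl member. On the left-hand side it is attached to an alkyne carbon; on the right-hand side, to a ring carbon bonded to O2 and C8. On each side it sits directly on an atom whose bonds change.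

What is compared throughout is the electronic reaction energy at B3LYP-D3(BJ)/def2-SVP; one definition serves both members: right-hand side less left-hand side, taken between the separate, relaxed molecules of the two sides; the four numbers rest on the structures optimised in the gas phase; lower means more negative or less positive, and a lower member is named only where the two differ by more than 1.0 kcal/mol.

In the gas phase the 3-pyridyl member shows a reaction energy of -52.5 kcal/mol, the methyl member one of -51.6 kcal/mol: a difference of 0.9 kcal/mol, too close to call.

In a conductor-like polarizable continuum model of toluene, -49.8 kcal/mol is computed as the reaction energy of the 3-pyridyl member, -48.6 kcal/mol as that of the methyl member; the difference comes to 1.2 kcal/mol, and the lower value belongs to the 3-pyridyl member.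

The difference, the methyl member's reaction energy less the 3-pyridyl member's, is itself a reaction energy: that of a formal exchange, the methyl member's reaction run forwards and the 3-pyridyl member's run backwards.

The shifts from the gas phase to the conductor-like model of toluene are +2.7 kcal/mol (the 3-pyridyl member) and +3.0 kcal/mol (the methyl member): the difference goes from +0.9 kcal/mol to +1.2 kcal/mol, a change of 0.3 kcal/mol.

The count for this class covers 301 pairs built from 307 reactions: the median sizes are 2.9 kcal/mol for the shift of a reaction energy and 0.2 kcal/mol for the change of a difference; in eight pairs out of ten the change stays at 0.5 kcal/mol or less; for the 193 pairs that can be ranked in the gas phase, the ranking in the conductor-like model of toluene is the same in 183, reversed in none and too close to call in 10; this pair is one of the pairs counted for the class.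

For one more pair from the class, take the difference as it stands in the gas phase and use that value in the conductor-like model of toluene: eight pairs out of ten stay within 0.5 kcal/mol; in 183 of the 193 ranked pairs the lower member stays the same; one reaction energy alone shifts by 2.9 kcal/mol in the median, at least double the 0.2 kcal/mol of a difference; the 0.5 kcal/mol reflects how the differences scatter, not how accurate the continuum model is.

This pair's own difference changes by 0.3 kcal/mol between the two settings, within the rule's 0.5 kcal/mol; and a ranking is possible in the conductor-like model of toluene (the 3-pyridyl member lower) but not in the gas phase.

How often such an estimate holds was counted on some computed cases of the class; for further cases it may hold less often.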